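`C/[C:6](C1OCCO1)=[S+:4]\[O-:7].OC[C:1]#[CH:3]>>C[C@:6]1(C2OCCO2)[S:4][O:7][CH:3]=[C:1]1CO`

`C/[C:6](C1OCCO1)=[S+:4]\[O-:7].FC(F)(F)[C:1]#[CH:3]>>C[C@@:6]1(C2OCCO2)[S:4][O:7][CH:3]=[C:1]1C(F)(F)F`

The two reactions shown share their class: either one, taken from left to right as drawn, is a 1,3-dipolar cycloaddition of a sulfine (a thiocarbonyl oxide) to an alkyne.

Same in both members: the sulfine on the left-hand side. C6 carries a methyl group and a dioxolane ring, attached through the ring carbon that stands between the two ring oxygens. C6 is double-bonded to S4, which bears the positive formal charge and is joined to O7, which bears the negative one. Its partner on the left-hand side is a terminal alkyne, with the triple bond C1-C3 and a hydrogen on C3.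

The right-hand side of each reaction is one molecule, with a new five-membered ring running C6, S4, O7, C3, C1 and back to C6. Two new bonds close it, the same two in both members: C6-C1 forms and O7-C3 forms. C6-S4 drops to a single bond. C1-C3 is a triple bond on the left-hand side and a double bond on the right-hand side. The formal charges on S4 and O7 are gone on the right-hand side. Nothing is drawn as broken outright.

The one changed group is on C1: a hydroxymethyl group in the hydroxymethyl member, a trifluoromethyl group in the trifluoromethyl member. On the left-hand side C1 is the alkyne carbon that carries it; on the right-hand side C1 is a ring carbon that carries it. Either way, the group stands directly on an atom whose bonds change.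

One definition serves both members: right-hand side less left-hand side, taken between the separate, relaxed molecules of the two sides; structures are not part of the comparison: reactants and products are those optimised at B3LYP-D3(BJ)/def2-SVP for both levels; the reaction energies compared are electronic ones, for the gas phase; lower means more negative or less positive, and a lower member is named only where the two differ by more than 1.0 kcal/mol.

Taken at B3LYP-D3(BJ)/def2-SVP, the reaction energy is -69.7 kcal/mol in the hydroxymethyl member's case and -73.1 kcal/mol in the trifluoromethyl member's: the trifluoromethyl member is lower in reaction energy by 3.4 kcal/mol.

The hydroxymethyl member's reaction energy at ωB97M-V/def2-TZVP amounts to -55.9 kcal/mol, the trifluoromethyl member's to -60.2 kcal/mol; the trifluoromethyl member's reaction energy is the lower of the two, by 4.3 kcal/mol.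

On paper, the trifluoromethyl member's reaction forwards and the hydroxymethyl member's backwards add up to an exchange, whose energy is the trifluoromethyl member's reaction energy less the hydroxymethyl member's.

From B3LYP-D3(BJ)/def2-SVP to ωB97M-V/def2-TZVP, +13.8 kcal/mol is the shift of the hydroxymethyl member's reaction energy and +12.9 kcal/mol that of the trifluoromethyl member's; the difference reads -3.4 kcal/mol at B3LYP-D3(BJ)/def2-SVP and -4.3 kcal/mol at ωB97M-V/def2-TZVP and so changes by 0.9 kcal/mol.

For this class the count runs over 617 pairs, which draw on 500 reactions: 0.6 kcal/mol is the median size of a difference's change, 11.7 kcal/mol that of a reaction energy's shift; in eight pairs out of ten the change is 1.9 kcal/mol or less; of 470 pairs with a lower member at B3LYP-D3(BJ)/def2-SVP, that member is still the lower at ωB97M-V/def2-TZVP in 400, the other one in none, and the call is too close in 70; the pairs counted for the class include this pair.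

Given a further pair from this class, no correction is applied: the difference at B3LYP-D3(BJ)/def2-SVP is taken over at ωB97M-V/def2-TZVP, and eight times out of ten that misses by 1.9 kcal/mol or less; the lower member stays the lower in 400 of 470 pairs that can be ranked; for a single reaction energy the median shift is 11.7 kcal/mol: at least twice a difference's 0.6 kcal/mol; the counts compare one setting with the other and give no verdict on either level.

Held against that rule, this pair's difference changes by 0.9 kcal/mol, within the rule's 1.9 kcal/mol; the trifluoromethyl member stays the lower member, at B3LYP-D3(BJ)/def2-SVP and at ωB97M-V/def2-TZVP.

How often such an estimate holds was counted on some computed cases of the class; for further cases it may hold less often.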